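I start with what is drawn. The reactant is `C#CC(=O)C(C)=C(N)N`, with labels `C#[C:6][C:2](=[O:4])[C:5](C)=[C:1](N)N`. C2 is a carbonyl carbon, joined to O4, to C5 and to C6. C6 is the inner carbon of an ethynyl group. C5 carries a methyl group and is doubly bonded to C1. C1 carries two amino groups. The product is `C#[C:6][C:1](N)(N)[C:5](C)=[C:2]=[O:4]`. There the ethynyl group sits on C1, beside both amino groups, and C2 keeps only C5 and O4 as neighbours.

Now the bonds. C1-C6 forms. C2-C6 breaks. C1-C5 drops to a single bond. C2-C5 rises to a double bond. The ethynyl group moves along the chain C2, C5, C1, so the reacting atoms C1, C5, C2 and C6 close a ring of four atoms at the transition state.

What would one expect from the structures alone? The forecaster reasoned that the reactant is stabilised by conjugation running from the amino groups through the double bond to the carbonyl group. It reasoned that the product gives this up and ends as a reactive ketene. The step should therefore cost energy, and the transition state was expected to lie late. The forecaster thought that an alkynyl group could bridge both ends of the chain as it migrates. Even so, it expected the loss of conjugation to keep the barrier up. In a late transition state the cleavage at C2 should run ahead of the new attachment at C1, since the forecaster pictured the ketene taking shape while C6 is still only partly attached. It expected one pass through one transition state, with no hidden intermediate.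

Now I walk the path. I need conventions before any number: the level is B3LYP-D3(BJ)/def2-SVP in the gas phase and the energies are given in electronic energy, unless something else is named; a barrier is counted from the minimum at the reactant end of the path. Also, the bond orders are of Wiberg's kind, in the IAO basis and the charges are IAO charges.

I look at where C6 stands near the start of the stretch. The calculation gives this placement: 4% into the stretch of the path in which the bonds change, the electronic energy at B3LYP-D3(BJ)/def2-SVP in the gas phase stands at 34.5 kcal/mol above the minimum at the reactant end of the path; C1-C6 is 2.39 Å long (bond order 0.04), C2-C6 is 1.55 Å long (0.93).

Next question: where is the top? According to the calculation, the transition state lies at 54% of the stretch of the path in which the bonds change. On the position: the blind forecast that the transition state would be late does not hold: judged by how far the bond changes have come, the transition state is central.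

How high is it? The calculation gives a barrier of 56.7 kcal/mol in electronic energy above the minimum at the reactant end of the path at B3LYP-D3(BJ)/def2-SVP in the gas phase. A second treatment on the same geometry gives a barrier of 56.3 kcal/mol in electronic energy above the minimum at the reactant end of the path at ωB97M-V/def2-TZVP//B3LYP-D3(BJ)/def2-SVP in the gas phase. On the height: the blind forecast of 42.0 kcal/mol for the barrier in electronic energy above the minimum at the reactant end of the path at B3LYP-D3(BJ)/def2-SVP in the gas phase was 14.7 kcal/mol too low.

Then I go past the top and look again at the two distances from C6. In the calculation, 76% into the stretch of the path in which the bonds change, the electronic energy at B3LYP-D3(BJ)/def2-SVP in the gas phase stands at 49.2 kcal/mol above the minimum at the reactant end of the path; C1-C6 is 1.72 Å long (bond order 0.76), C2-C6 is 2.12 Å long (0.17).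

What about the sequence of the two bonds to C6? The calculation says that C2-C6 reaches half of its change at 47% of the stretch of the path in which the bonds change, and that C1-C6 reaches half of its change at 56% of that stretch. On the sequence: the blind forecast that C2-C6 would change before C1-C6 along the path has the numbers leaning in its favour: they put C2-C6 ahead, though not by enough on every measure for a firm call.

One thing is left, the form of the path as a whole. On that: the forecast that the path would run in one stage holds: the path runs in one stage.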